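`FC(F)(F)[C:6]1=[CH:7][CH2:8]O[CH2:4]1`

Start with what hangs on the reacting atoms. C6 bears the trifluoromethyl group and carries no hydrogen. C7, its partner in the drawn double bond, bears one hydrogen. C8 and C4 are the two methylene carbons, and each of them is bonded to the ring oxygen. C8 is also bonded to C7, and C4 to C6. C6 therefore touches C4 directly and reaches C8 through C7. Of the two hydrogens on C8, H8 is the one that reacts; of the two on C4, H4 is. The step as drawn: `FC(F)(F)[C:6]1=[CH:7][CH2:8]O[CH2:4]1>>FC(F)(F)[c:6]1[cH:7][cH:8]o[cH:4]1.[H][H]`. The step drawn here, read from left to right, is a loss of dihydrogen from a five-membered ring (a 1,4-elimination across the ring).

Now the species, one at a time. The reactant is a neutral ring of five members, four carbons and one oxygen, with a single carbon-carbon double bond and the trifluoromethyl group as its one substituent. The products are the substituted furan and dihydrogen. Nothing in the drawings carries a formal charge.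

Bookkeeping for the hydrogens: the ring of the reactant holds five, the ring of the product holds three, and the missing pair leaves as one molecule. C8 and C4 each go from two hydrogens to one, and C7 keeps its one on both sides of the arrow.

Next, the bonds. H8-C8 breaks. C4-H4 breaks. H8-H4 forms, and it is the one new bond of the step. That makes two bonds broken and one made, all of them to the named hydrogens.

The ring carbons reorganise in the same step. Write the furan with localised double bonds and the changes can be read straight off the drawing. C8-C7 rises to a double bond. C6-C4 rises to a double bond. C7-C6 drops to a single bond. The two ring bonds to oxygen stay single as drawn, and the bond joining the trifluoromethyl group to C6 stays as it is.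

From the saddle point the path was followed down to both ends: the reactant at one, the furan and dihydrogen at the other.

How far a bond has come means the share that it has made of its change in Wiberg bond order between the path's two ends; energies are electronic, at B3LYP-D3(BJ)/def2-SVP, in the gas phase, counted from the minimum at the reactant end of the path. The barrier comes to 51.8 kcal/mol, the reaction energy to +11.5 kcal/mol. At the saddle point H8-H4 measures 1.05 Å (bond order 0.43), H8-C8 measures 1.52 Å (bond order 0.45) and C4-H4 measures 1.50 Å (bond order 0.46). There the three forming and breaking bonds have come 48% of their way on the mean; in its class, 128 steps computed alike, the median is 47% and eight of ten lie between 45% and 55%: this step lies inside that span. These steps split at their median reaction energy, +10.1 kcal/mol: the less uphill half has its saddle points at a median of 45%, the other half at 48%: in this class the bonds have come less far at the saddle points of the less uphill steps; this step is of the more uphill half. From class to class: of the 87 classes computed alike, the third whose median reaction energies are the most downhill (-107.9 kcal/mol to -31.5 kcal/mol) has its classes' saddle points at a median of 27%, the middle third 39%, the third at the uphill end (-9.5 kcal/mol to +39.7 kcal/mol) 51%; this step's class, at +10.1 kcal/mol, is of the last third; for related steps textbooks know this direction, the more downhill the earlier the saddle point, as the Hammond postulate.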